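Every path starts from the same two molecules. One is the dipole `C/[N+:9]([CH2-:8])=[CH:2]\C`, whose ends are C8 and C2, with N9 between them. The other is the alkene `C[C:1](C)=[CH:7]CC#N`, which carries two methyl groups on C1 and a cyanomethyl group on C7. On every path the reacting atoms form a ring of five atoms at the transition state. C2-N9 drops to a single bond, and C7-C1 drops to a single bond.

Where does the fork lie? Each end of the dipole must bond to one alkene carbon, and there are two ways to pair them. In `C/[N+:9]([CH2-:8])=[CH:2]\C.C[C:1](C)=[CH:7]CC#N>>C[N:9]1[CH2:8][C:1](C)(C)[C@H:7](CC#N)[C@H:2]1C`, C2-C7 forms and C8-C1 forms, and path 4 and path 3 both make these bonds. In `C/[N+:9]([CH2-:8])=[CH:2]\C.C[C:1](C)=[CH:7]CC#N>>C[N:9]1[CH2:8][C@@H:7](CC#N)[C:1](C)(C)[C@H:2]1C`, C2-C1 forms and C8-C7 forms, and path 1 and path 2 both make these bonds. Within each pairing the paths go by name, with cyanomethyl as the reference group: path 4 is exo and path 3 endo, path 1 is endo and path 2 exo.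

That leaves several things open. How far have the new bonds come at each transition state? What barrier does each path show? Do the two pairings stand apart?

Take the new bonds. For this question, by bond order is meant the Wiberg bond order in the IAO basis, by charge the IAO charge, at B3LYP-D3(BJ)/def2-SVP. The two forming bonds have made 19% of their change in bond order on average at the transition state of path 4. The two forming bonds have made 22% of their change in bond order on average at the transition state of path 3. The two forming bonds have made 22% of their change in bond order on average at the transition state of path 1. The two forming bonds have made 19% of their change in bond order on average at the transition state of path 2.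

Now the energies. Here the level is ωB97M-V/def2-TZVP//B3LYP-D3(BJ)/def2-SVP in the gas phase, energies are told in electronic energy and a barrier is measured from the separated molecules, save where something else is named. The exo path of the C2-C7 pairing comes to a -1.9 kcal/mol barrier in electronic energy above the separated molecules at ωB97M-V/def2-TZVP//B3LYP-D3(BJ)/def2-SVP in the gas phase on path 4. Its endo partner has a -1.7 kcal/mol barrier in electronic energy above the separated molecules at ωB97M-V/def2-TZVP//B3LYP-D3(BJ)/def2-SVP in the gas phase on path 3. In the C2-C1 pairing, the endo path shows a -2.8 kcal/mol barrier in electronic energy above the separated molecules at ωB97M-V/def2-TZVP//B3LYP-D3(BJ)/def2-SVP in the gas phase on path 1. Its exo partner has a -2.2 kcal/mol barrier in electronic energy above the separated molecules at ωB97M-V/def2-TZVP//B3LYP-D3(BJ)/def2-SVP in the gas phase on path 2.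

How do these barriers compare? The barrier in electronic energy above the separated molecules at ωB97M-V/def2-TZVP//B3LYP-D3(BJ)/def2-SVP in the gas phase of path 2 and that of path 1 lie 0.6 kcal/mol apart, which counts as about the same. Path 1 and path 2 lie too close to name a winner. Across the pairings, the barrier in electronic energy above the separated molecules at ωB97M-V/def2-TZVP//B3LYP-D3(BJ)/def2-SVP in the gas phase of path 4 and that of path 1 lie 0.9 kcal/mol apart, which counts as about the same. Within the C2-C7 pairing, the barrier in electronic energy above the separated molecules at ωB97M-V/def2-TZVP//B3LYP-D3(BJ)/def2-SVP in the gas phase on path 4, -1.9 kcal/mol, and that on path 3, -1.7 kcal/mol, are about the same. The series as a whole spans a range of 1.1 kcal/mol between the lowest and the highest value of the barrier in electronic energy above the separated molecules at ωB97M-V/def2-TZVP//B3LYP-D3(BJ)/def2-SVP in the gas phase in the series.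

Does one new bond run ahead of its partner at any of the saddle points? At the transition state of path 4, C8-C1 and C2-C7 are about equally far along, and at the transition state of path 3, C8-C1 and C2-C7 are about equally far along. Likewise, at the transition state of path 1, C8-C7 and C2-C1 are about equally far along, and at the transition state of path 2, C8-C7 and C2-C1 are about equally far along. The synchronicity comes next. One pair of saddle points shows a synchronicity of 0.94 at the transition state of path 4 and a synchronicity of 0.93 at the transition state of path 3. The other pair shows a synchronicity of 0.99 at the transition state of path 1 and a synchronicity of 0.98 at the transition state of path 2.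

Do these saddle points stand close to the starting molecules or close to the ring? The transition state is early in all four paths.

How is charge spread over the alkene carbons there? On the exo path of the C2-C7 pairing, the calculation places a charge of -0.19 e on C7 at the transition state of path 4 and a charge of 0.02 e on C1. Its endo partner carries a charge of -0.20 e on C7 at the transition state of path 3 and a charge of 0.02 e on C1. In the C2-C1 pairing, the endo path carries a charge of 0.00 e on C1 at the transition state of path 1 and a charge of -0.18 e on C7. Its exo partner carries a charge of 0.00 e on C1 at the transition state of path 2 and a charge of -0.17 e on C7.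

What reaction energy goes with each of the four ring products? The exo product of the C2-C7 pairing comes with a reaction energy on path 4 of -78.2 kcal/mol in electronic energy between the separate, relaxed molecules of the two sides at ωB97M-V/def2-TZVP//B3LYP-D3(BJ)/def2-SVP in the gas phase. Its endo partner comes with a reaction energy on path 3 of -76.4 kcal/mol in electronic energy between the separate, relaxed molecules of the two sides at ωB97M-V/def2-TZVP//B3LYP-D3(BJ)/def2-SVP in the gas phase. In the C2-C1 pairing, the endo product comes with a reaction energy on path 1 of -77.3 kcal/mol in electronic energy between the separate, relaxed molecules of the two sides at ωB97M-V/def2-TZVP//B3LYP-D3(BJ)/def2-SVP in the gas phase. Its exo partner comes with a reaction energy on path 2 of -77.1 kcal/mol in electronic energy between the separate, relaxed molecules of the two sides at ωB97M-V/def2-TZVP//B3LYP-D3(BJ)/def2-SVP in the gas phase.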